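In `C[C:2](C)([C-:1]=[NH2+:7])[C:5](=O)O>>C[C:2](C)=[C:1]([C:5](=O)O)[NH2:7]`, C5-C1 has to form and C5-C2 has to break. What changes in this step is this: a carbon-carbon bond forms, a carbon-carbon bond breaks, a carbon-carbon single bond becomes a double bond and a carbon-nitrogen double bond becomes a single bond; the class of this step holds steps that start from one molecule, taken from a public data set and computed anew, that share one pattern of such changes with it. In the steps of one class the same bonds change and the same ones share an atom; the members have at most 9 non-hydrogen atoms. The reactant is a single neutral molecule that carries two formal charges on adjacent atoms. C1 bears the minus charge and is double-bonded to N7, which bears the plus charge and two hydrogens. C1 has two neighbours, N7 and C2, and carries no hydrogen of its own. C2 is a quaternary carbon: it holds C1, two methyl groups and C5, the carbon of a carboxylic acid group. In this step C5 changes partner: C5-C2 breaks and C5-C1 forms, which moves the acid group from C2 onto the neighbouring C1. C1-N7 drops to a single bond and C1-C2 rises to a double bond. The product carries no formal charges; new in it are the double bond between C1 and C2, with the two methyl groups on C2, and a C1 that bears both the amino group and the acid group. At the saddle point three of the four labelled atoms form a ring, and the remaining labelled atom lies outside it. One level throughout, B3LYP-D3(BJ)/def2-SVP, gas phase, geometries and harmonic frequencies included; in this class one molecule passes through the saddle point; each barrier is taken from the minimum at the reactant end of the path. Vibrations keep half a quantum each even at absolute zero: the zero-point energy; its change on the way to the saddle point goes into the barrier. This step's barrier goes from 26.1 kcal/mol in electronic energy to 24.4 kcal/mol with zero-point energy: by -1.7 kcal/mol. The class is counted over 114 steps: their median correction is -1.7 kcal/mol, and four in five of them fall between -2.2 kcal/mol and -1.3 kcal/mol; the step told here lies inside that range. The rule to carry over: electronic barrier less 1.7 kcal/mol gives the barrier with zero-point energy, within 0.5 kcal/mol for at least four in five counted steps. Applied here the rule yields 24.4 kcal/mol, the calculation 24.4 kcal/mol; that leaves 0.0 kcal/mol, which is inside the margin.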